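`C[C@H:5]1[O:4][C:1](=O)[CH2:9][CH:8]=[C:7]1c1ccoc1>>C/[CH:5]=[C:7](\c1ccoc1)[CH:8]=[CH2:9].O=[C:1]=[O:4]`

`CC(C)[C:7]1=[CH:8][CH2:9][C:1](=O)[O:4][C@H:5]1C>>CC(C)/[C:7]([CH:8]=[CH2:9])=[CH:5]\C.O=[C:1]=[O:4]`

Read from left to right, both reactions drawn here are of one class: each is a retro-hetero-Diels-Alder loss of carbon dioxide from a 3,6-dihydro-2-pyranone to a diene.

The 3-furyl member and the isopropyl member start from the same six-membered ring, a cyclic ester with one carbon-carbon double bond. In this ring, C1 carries the carbonyl oxygen and is bonded to the ring oxygen O4 and to the methylene carbon C9. O4 is joined to C5, which bears a methyl group and one hydrogen, and C5 is bonded to C7. C7 is double-bonded to C8, and C8 is joined to C9. Two ring bonds break, C9-C1 and C5-O4, and no bond forms between atoms that were separate. In the same step, C8-C7 drops to a single bond, C9-C8 rises to a double bond, C7-C5 rises to a double bond, and O4-C1 rises to a double bond. The one group that is changed sits on C7: the 3-furyl group, a five-membered ring with one oxygen atom, or the isopropyl group. C7 neither gains nor loses a bond as drawn, and it stands next to C5, which loses O4. The products are carbon dioxide, built from C1, O4 and the carbonyl oxygen, and an open-chain diene running from C5 through C7 and C8 to C9, with the methyl group on C5, a terminal methylene at C9 and the changed group on C7.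

Two barriers that lie 1.0 kcal/mol or less apart count as too close to call; both levels are asked on one set of geometries, optimised at B3LYP-D3(BJ)/def2-SVP; the numbers compared are electronic energies in the gas phase; a barrier means, for both members, the height above the reactant at its lowest located minimum. The barriers at B3LYP-D3(BJ)/def2-SVP are 38.4 kcal/mol for the 3-furyl member and 36.9 kcal/mol for the isopropyl member, a gap of 1.5 kcal/mol with the isopropyl member as the lower. For the 3-furyl member the barrier at ωB97M-V/def2-TZVP is 43.6 kcal/mol, for the isopropyl member it is 43.0 kcal/mol; the gap, 0.6 kcal/mol, is too close to call. The barriers move by +5.2 kcal/mol for the 3-furyl member and by +6.1 kcal/mol for the isopropyl member between B3LYP-D3(BJ)/def2-SVP and ωB97M-V/def2-TZVP: the gap (the isopropyl member's barrier less the 3-furyl member's) goes from -1.5 kcal/mol to -0.6 kcal/mol and so moves by 0.9 kcal/mol. Taking the counted pairs of the class together, 387 pairs of 306 reactions, the sizes of the moves have these medians: 5.7 kcal/mol for a barrier, 0.6 kcal/mol for a gap; for eight of ten gaps the move is 1.3 kcal/mol or less; the order that is called at B3LYP-D3(BJ)/def2-SVP, in 267 pairs, stands at ωB97M-V/def2-TZVP in 226, is turned round in none and is too close to call in 41; the count holds this pair too. With a further pair of the class in view, carry the gap over from B3LYP-D3(BJ)/def2-SVP to ωB97M-V/def2-TZVP unchanged and allow 1.3 kcal/mol, which covers eight cases of ten; a barrier by itself moves by 5.7 kcal/mol in the median, at least twice as far as a gap (0.6 kcal/mol); these numbers are on the change of level alone, not on how true either level is. This pair's own move of the gap, 0.9 kcal/mol, lies within the 1.3 kcal/mol of eight in ten; the pair's order, called at B3LYP-D3(BJ)/def2-SVP, comes too close to call at ωB97M-V/def2-TZVP.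

How often such an estimate holds was counted on some computed cases of the class; for further cases it may hold less often.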